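Start with the drawing alone: `O=S(=O)(c1ccccc1)[N:5]=[N+:2]=[N-:7].C[C:8]#[C:9]Br>>C[c:8]1[n:5](S(=O)(=O)c2ccccc2)[n:2][n:7][c:9]1Br`. N5 carries the sulfonyl group with its benzene ring and stands at one end of the chain of three nitrogens, with N7 at the other end. On the alkyne, C8 carries a methyl group and C9 carries a bromine atom. What has to be settled next is which bonds the drawing demands. N5-C8 forms and N7-C9 forms. The product on the right holds a five-membered ring. As drawn, from left to right, this step is a 1,3-dipolar cycloaddition of an azide to an alkyne.

What can be said before any energy is at hand? The forecaster reasoned that the sulfonyl group would withdraw electron density from the azide. It expected this to make the azide a more willing partner than an alkyl azide. The forecaster thought that the methyl group and the bromine would add only a limited penalty. The forecaster concluded that the barrier should lie somewhat below that of plain alkyl azides with internal alkynes. The forecaster reasoned that the new triazole ring and the conversion of pi bonds into sigma bonds should make the step strongly downhill. It expected the methyl group and the bromine to change this reaction energy only slightly.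

A barrier means nothing until its terms are fixed, so those come first. Energies are given in electronic energy at ωB97M-V/def2-TZVP//B3LYP-D3(BJ)/def2-SVP in the gas phase, unless something else is named, and a barrier is counted from the separated molecules. How high is the climb on those terms? The calculation arrives at a barrier of 21.3 kcal/mol in electronic energy above the separated molecules at ωB97M-V/def2-TZVP//B3LYP-D3(BJ)/def2-SVP in the gas phase. As for that climb, the blind forecast of 22.0 kcal/mol for the barrier in electronic energy above the separated molecules at ωB97M-V/def2-TZVP//B3LYP-D3(BJ)/def2-SVP in the gas phase was 0.7 kcal/mol too high, which counts as a hit.

Is the separated pair the right place to start counting? The two partners also form a complex, and from there the calculation has a barrier of 26.0 kcal/mol in electronic energy above the complex of the two partners at ωB97M-V/def2-TZVP//B3LYP-D3(BJ)/def2-SVP in the gas phase. What of the level on which the geometries were optimised? Counted from the complex of the two partners the barrier in electronic energy at B3LYP-D3(BJ)/def2-SVP in the gas phase is 8.0 kcal/mol higher than counted from the separated molecules. The depth of the complex is no sharp number here: in a double-zeta basis close partners borrow each other's basis functions, and that lowers both the complex and the transition state by a few kcal/mol against the separated molecules.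

A sceptic will ask next how much hangs on the method, with the geometries kept as they are. The barrier in electronic energy above the separated molecules in the gas phase, always with the saddle point and the minima on both sides as optimised at B3LYP-D3(BJ)/def2-SVP, comes to 15.2 kcal/mol at B3LYP-D3(BJ)/def2-SVP, 18.9 kcal/mol at B3LYP-D3(BJ)/def2-TZVP, 19.6 kcal/mol at M06-2X/6-31G(d), 20.2 kcal/mol at ωB97X-D/def2-SVP and 21.3 kcal/mol at ωB97M-V/def2-TZVP. Each of these can be set against the geometry's own level. For the first comparison, going from B3LYP-D3(BJ)/def2-SVP to B3LYP-D3(BJ)/def2-TZVP//B3LYP-D3(BJ)/def2-SVP, in electronic energy in the gas phase, raises the barrier, counted from the separated molecules, by 3.7 kcal/mol. In the second, going from B3LYP-D3(BJ)/def2-SVP to M06-2X/6-31G(d)//B3LYP-D3(BJ)/def2-SVP, in electronic energy in the gas phase, raises the barrier, counted from the separated molecules, by 4.4 kcal/mol. In the third, going from B3LYP-D3(BJ)/def2-SVP to ωB97X-D/def2-SVP//B3LYP-D3(BJ)/def2-SVP, in electronic energy in the gas phase, raises the barrier, counted from the separated molecules, by 5.0 kcal/mol.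

And what does a surrounding continuum do to the same barrier? One solvent comes with two models: going from the gas phase to a conductor-like polarizable continuum model of acetonitrile at B3LYP-D3(BJ)/def2-SVP, in electronic energy, raises the barrier, counted from the separated molecules, by 2.3 kcal/mol, whereas going from the gas phase to the SMD (solvation model based on density) continuum model of acetonitrile at B3LYP-D3(BJ)/def2-SVP, in electronic energy, moves the barrier, counted from the separated molecules, by 1.0 kcal/mol, which counts as about the same. The other solvent also comes with two: going from the gas phase to a conductor-like polarizable continuum model of toluene at B3LYP-D3(BJ)/def2-SVP, in electronic energy, raises the barrier, counted from the separated molecules, by 1.3 kcal/mol, whereas going from the gas phase to the SMD (solvation model based on density) continuum model of toluene at B3LYP-D3(BJ)/def2-SVP, in electronic energy, moves the barrier, counted from the separated molecules, by 0.1 kcal/mol, which counts as about the same.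

Where does the step lead? The path ends with a reaction energy in electronic energy between the minima at the two ends of the path at ωB97M-V/def2-TZVP//B3LYP-D3(BJ)/def2-SVP in the gas phase that comes to -63.4 kcal/mol. The geometry's own level shows a reaction energy in electronic energy between the minima at the two ends of the path at B3LYP-D3(BJ)/def2-SVP in the gas phase that comes to -61.3 kcal/mol. The two sides apart show a reaction energy in electronic energy between the separate, relaxed molecules of the two sides at ωB97M-V/def2-TZVP//B3LYP-D3(BJ)/def2-SVP in the gas phase that comes to -68.1 kcal/mol. The blind forecast of -56.0 kcal/mol for the reaction energy in electronic energy between the separate, relaxed molecules of the two sides at ωB97M-V/def2-TZVP//B3LYP-D3(BJ)/def2-SVP in the gas phase was 12.1 kcal/mol too high.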